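What has to be made and what broken? In `O=C[C:3]([O:8][CH:1]=O)=[CH2:2]>>O=C[C:3](=[O:8])[CH2:2][CH:1]=O`, C1-C2 is the bond to make and C1-O8 the bond to break. Sorted by what happens to the bonds, this step stands with steps that start from one molecule, from a public data set, recomputed alike, in which likewise a carbon-carbon bond forms, a carbon-oxygen bond breaks, a carbon-oxygen single bond becomes a double bond and a carbon-carbon double bond becomes a single bond. The class takes in which changing bonds share an atom and leaves out all else in a structure; in size the members go up to 10 non-hydrogen atoms.

What is the starting molecule? It is a single open chain, a formate ester of an enol, with four carbons and three oxygens. C3 carries three things: the terminal methylene carbon C2 through a double bond, a formyl group, and O8 through a single bond. O8 links C3 to C1, the carbon of the ester's formyl group, and C1 bears one hydrogen and a doubly bonded oxygen.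

What happens at the reacting atoms? C1 passes from O8 to C2, taking its hydrogen and its doubly bonded oxygen along. C3-O8 rises to a double bond, and C3-C2 drops to a single bond. At the saddle point C1, C2, C3 and O8 form a ring of four atoms.

What is new in the product? It is an isomer of the starting molecule, an open chain of four carbons with three carbonyl groups. C1 is now an aldehyde carbon bonded to C2, C2 is a methylene group between C1 and C3, and C3 is a ketone carbon with O8 as its carbonyl oxygen.

The geometries come from B3LYP-D3(BJ)/def2-SVP; the barriers, electronic energies in the gas phase, count from the minimum at the reactant end of the path. 50.6 kcal/mol at M06-2X/def2-TZVP, 47.8 kcal/mol at ωB97M-V/def2-TZVP: this step's barrier moves by -2.8 kcal/mol between the two. Of its class 82 steps are computed alike: for them that move has a median of -3.0 kcal/mol, and eight of ten lie between -3.8 kcal/mol and -1.1 kcal/mol: this step lies inside that span. What carries over to a next step computed alike is the barrier at M06-2X/def2-TZVP plus the class's median, with an allowance of 1.9 kcal/mol, as an estimate of the barrier at ωB97M-V/def2-TZVP: eight of ten or more of the counted steps lay inside. If nothing is added, this step's barrier at M06-2X/def2-TZVP is 2.8 kcal/mol off the one at ωB97M-V/def2-TZVP; the class's median added gives a sum of 47.6 kcal/mol, 0.2 kcal/mol away: within the allowance. The 82 steps counted include this step.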